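Picture a forecaster at this board with the structures, the bonds that change, the level and the medium in hand, and with no number from the calculation. Let us write up the step as that forecaster sees it: `C[CH:1]([CH3:5])[S@+:6](C)[CH-:8]c1ccc(C#N)cc1>>C[CH:1]=[CH2:5].C[S:6][CH2:8]c1ccc(C#N)cc1`. As drawn, from left to right, this step is an alpha',beta elimination of a free sulfonium ylide over five centres, the ylide carbon taking the beta hydrogen, giving an alkene and a sulfide.

We read the drawing slowly. Sulfur S6 carries the formal positive charge and three carbons: a methyl group, the secondary carbon C1 and the carbon C8. C8 carries the formal negative charge and a phenyl ring with a cyano group at the para position. C1 carries two methyl groups, and one of them is C5, which holds H5. Across the step H5-C8 forms, H5-C5 breaks, C1-S6 breaks, and C5-C1 rises to a double bond.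

The forecaster pictured C8 as the base and all of these changes as one concerted motion. The forecaster reasoned that the cyanophenyl ring would spread the negative charge of C8, and that so soft a base would raise the barrier. It reasoned too that such a base would push the proton transfer further along before the saddle point. The forecaster argued that the secondary carbon C1 would make C1-S6 comparatively weak, and that this would lower the cost of stretching it. The forecaster judged that the positive sulfur would make the hydrogens on C5 acidic enough, and that the proton transfer would be no main obstacle. A charge-separated reactant going to two neutral molecules should be strongly downhill, which by itself would favour an early saddle point. The forecaster expected a stretched C1-S6 and a partly formed H5-C8 at that point. The forecaster concluded that the transition state would be central overall. The balance of these effects should yield one figure for the barrier and one for each of those two distances.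

Now the board gets its numbers. What follows is free energy (low modes after Grimme, 1 M) at ωB97M-V/def2-TZVP on geometries from B3LYP-D3(BJ)/def2-SVP in the gas phase, with each barrier counted from the reactant at its lowest located minimum, wherever nothing else is named. For the climb to the saddle point, the calculation gives a barrier of 22.8 kcal/mol at ωB97M-V/def2-TZVP//B3LYP-D3(BJ)/def2-SVP in the gas phase, in free energy (low modes after Grimme, 1 M), above the reactant at its lowest located minimum. The blind forecast of 24.0 kcal/mol for the barrier in free energy (low modes after Grimme, 1 M) above the reactant at its lowest located minimum at ωB97M-V/def2-TZVP//B3LYP-D3(BJ)/def2-SVP in the gas phase turned out 1.2 kcal/mol too high, which counts as a hit.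

Next we go to the sulfur and the carbon it is letting go. In the computed path we have C1-S6 at 1.90 Å at the reactant end of the path, and the optimised saddle point has C1-S6 at 2.55 Å at the transition state. The forecast of 2.35 Å for C1-S6 turned out 0.20 Å too short.

Now the hydrogen on its way across. The path closes with H5-C8 at 1.10 Å at the product end of the path, and the saddle point has H5-C8 at 1.64 Å at the transition state. The forecast of 1.40 Å for H5-C8 turned out 0.24 Å too short. On the carbon that H5 leaves, we write H5-C5 at 1.10 Å at the reactant end of the path, and then H5-C5 at 1.23 Å at the transition state. H5-C5 at the transition state, 1.23 Å, is shorter than H5-C8, 1.64 Å.

What happens to the charge on the two atoms of the ylide? The charges are IAO charges and the bond orders are of Wiberg's kind, in the IAO basis, at B3LYP-D3(BJ)/def2-SVP. The board gets S6 with a charge of 0.72 e at the reactant end of the path and C8 with a charge of -0.57 e. At the saddle point those two atoms carry S6 with a charge of 0.35 e at the transition state and C8 with a charge of -0.41 e.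

Now the bonds themselves. At the saddle point we note an H5-C8 bond order of 0.27, an H5-C5 bond order of 0.65 and a C1-S6 bond order of 0.32. The link in the coming alkene stands with a C5-C1 bond order of 1.29.

How far has each bond come? H5-C8 has made 28% of its change in bond order, and H5-C5 has made 32% of its change in bond order. Along the path H5-C5 and H5-C8 change together. For the bond to sulfur, C1-S6 has made 60% of its change in bond order at the transition state. At the transition state, C1-S6 is further along than H5-C8. As for the whole path, the path has a single stage. On average the three forming and breaking bonds stand at 40% of their change in bond order at the transition state. The blind forecast that the transition state would be central does not hold: the saddle point is early.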